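`Fc1cccc([N:4]=[N+:1]=[N-:9])c1.N#C[C:2](C#N)=[CH2:8]`

Which bonds have to be made and which broken, once you look at N4, N9, C2 and C8 in this reaction: `Fc1cccc([N:4]=[N+:1]=[N-:9])c1.N#C[C:2](C#N)=[CH2:8]>>N#C[C:2]1(C#N)[N:4](c2cccc(F)c2)[N:1]=[N:9][CH2:8]1`? The step drawn here, read from left to right, is a 1,3-dipolar cycloaddition of an azide to an alkene. Two bonds form, N4-C2 and N9-C8, and neither is present on the left. What is each molecule? The azide is `Fc1cccc([N:4]=[N+:1]=[N-:9])c1`: a chain of three nitrogens, N4, N1 and N9, with N4 bonded to an aryl ring that bears a fluorine meta to N4. N1 carries the formal plus charge, and N9, at the open end of the chain, carries the formal minus charge. The alkene is `N#C[C:2](C#N)=[CH2:8]`: C2 carries two cyano groups, and C8 is a methylene end with two hydrogens. Which atom meets which? N4, the nitrogen with the aryl ring, bonds to C2, the carbon with the two cyano groups, and N9 bonds to the methylene carbon C8. And what gets broken? No bond comes apart as drawn: N4-N1 drops to a single bond, and C2-C8 drops to a single bond. What do you get? The product `N#C[C:2]1(C#N)[N:4](c2cccc(F)c2)[N:1]=[N:9][CH2:8]1` is a five-membered ring running through C2, N4, N1, N9 and C8, with its one ring double bond between N1 and N9 and no formal charge on any atom.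

Each barrier stands above the separated molecules; every structure stays as optimised in the gas phase; a solvent model changes the energy alone; barriers are told in electronic energy, at B3LYP-D3(BJ)/def2-SVP. For this step a barrier of 11.2 kcal/mol in the gas phase stands beside one of 11.7 kcal/mol in a conductor-like polarizable continuum model of toluene: a change of +0.5 kcal/mol. In the class as counted, 759 steps, the same change of medium shifts the barrier by +0.9 kcal/mol in the median, and by +0.4 kcal/mol to +1.6 kcal/mol in eight of ten; this step, itself counted, lies within that span. With a further step of the class in view, add 0.9 kcal/mol to its barrier in the gas phase to estimate the one in the conductor-like model of toluene, in most cases within 0.7 kcal/mol, the farthest that the span runs from its median; the margin is on the shift alone, not on how true the continuum model is; more than half of the median shift is margin here (0.7 kcal/mol of 0.9 kcal/mol): the direction carries to a further step, the size much less so. With this step's own numbers the rule reads 11.2 kcal/mol plus 0.9 kcal/mol, or 12.1 kcal/mol; the barrier computed in the conductor-like model of toluene is 11.7 kcal/mol; the two lie 0.4 kcal/mol apart, inside the margin; the barrier in the gas phase, left as it is, lies 0.5 kcal/mol from the value computed in the conductor-like model of toluene.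

How often such an estimate holds was counted on some computed cases of the class; for further cases it may hold less often.

This step's gas-phase barrier is better taken from ωB97M-V/def2-TZVP, which on the same geometries gives 18.3 kcal/mol.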